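A forecaster seeing only the structures would look first at the nitro group, set para on the ring that carries the alkene. The step as drawn is `O=[N+]([O-])c1ccc(/[CH:1]=[CH:2]\[O:4][CH2:8][CH:9]=[CH2:6])cc1>>O=[N+]([O-])c1ccc([C@H:1]([CH2:6][CH:9]=[CH2:8])[CH:2]=[O:4])cc1`. The step drawn here, read from left to right, is a Claisen-type [3,3]-sigmatropic rearrangement of an allyl vinyl or allyl aryl ether, sulfide or amine.

Read the labels along the chain. C1 bears the aromatic ring and is double bonded to C2. C2 carries O4, O4 is joined to C8, C8 to C9, and C9 is double bonded to the end carbon C6. In the product C1-C6 is a new bond and O4-C8 is lost. C2-O4 rises to a double bond, the aldehyde group of the product, and C1-C2 drops to a single bond. At the other end C8-C9 rises to a double bond and C9-C6 drops to a single bond. C8 finishes as the end carbon of the three-carbon chain now hanging from C1. C1 then holds four different groups: hydrogen, the ring, the aldehyde carbon and C6. At the transition state the reacting atoms form a ring of six atoms, lying roughly as in the boat form of cyclohexane.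

The forecaster reasoned that the nitro group would pull electron density away from C1, the end of the enol ether where the new bond starts. That pull should raise the barrier a little above that of a plain allyl vinyl ether. Conjugation of the ring with C1 should partly offset this. The boat shape should add its own cost through eclipsing and flagpole contacts. Therefore the forecaster expected this path to lie above the matching chair path.

For the geometry the forecaster assumed that the two bonds would change in one motion but somewhat out of balance. It reasoned that the breaking carbon-oxygen bond would have stretched further from its start than the forming carbon-carbon bond had closed toward its end. The boat form should also be a little looser than the chair. The forecaster argued that a carbonyl replacing an enol ether would release much energy, and it concluded that the transition state would be early.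

Now to the calculation. Its saddle point has a single imaginary frequency of 313i cm-1. O4-C8 makes up 60% of the stretching of the two forming and breaking bonds in the imaginary mode, and C1-C6 makes up 40% of the stretching of the two forming and breaking bonds in the imaginary mode. The breaking bond starts with O4-C8 at 1.43 Å at the reactant end of the path. The optimised saddle point then has O4-C8 at 2.12 Å at the transition state. The forecast of 1.92 Å for O4-C8 proved 0.20 Å too short. The new carbon-carbon bond finishes with C1-C6 at 1.56 Å at the product end of the path. At the saddle point the calculation places C1-C6 at 2.56 Å at the transition state. The forecast of 2.25 Å for C1-C6 proved 0.31 Å too short.

The next question is how high the climb is. What follows is electronic energy at ωB97M-V/def2-TZVP on geometries from B3LYP-D3(BJ)/def2-SVP in the gas phase, with each barrier counted from the reactant at its lowest located minimum, wherever nothing else is named. The step has to pass a barrier of 36.9 kcal/mol at ωB97M-V/def2-TZVP//B3LYP-D3(BJ)/def2-SVP in the gas phase, in electronic energy, above the reactant at its lowest located minimum. The blind forecast of 33.0 kcal/mol for the barrier in electronic energy above the reactant at its lowest located minimum at ωB97M-V/def2-TZVP//B3LYP-D3(BJ)/def2-SVP in the gas phase proved 3.9 kcal/mol too low. For the whole step the calculation arrives at a reaction energy of -14.1 kcal/mol at ωB97M-V/def2-TZVP//B3LYP-D3(BJ)/def2-SVP in the gas phase, in electronic energy, between the reactant and the product, each at its lowest located minimum.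

That leaves the bonds themselves, and for them the bond orders are of Wiberg's kind, in the IAO basis and the charges are IAO charges, at B3LYP-D3(BJ)/def2-SVP. How far has each one come at the saddle point? The two drawn as forming and breaking carry a bond order of 0.24 for C1-C6 at the transition state and a bond order of 0.29 for O4-C8. The two bound for double bonds carry a bond order of 1.49 for C2-O4 and a bond order of 1.44 for C8-C9. The remaining two carry a bond order of 1.40 for C1-C2 and a bond order of 1.54 for C9-C6. C1-C6 has made 25% of its change in bond order, and O4-C8 has made 68% of its change in bond order. O4-C8 is further along than C1-C6 at the transition state. On average the two forming and breaking bonds stand at 47% of their change in bond order at the transition state. The blind forecast that the transition state would be early does not hold: the saddle point is central.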